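`C/[N:8]=[N+:5](\C)[N-:4]C(=O)C(F)(F)F.Br[C:6]#[CH:7]>>C[N:8]1[N:5](C)[N:4](C(=O)C(F)(F)F)[C:6](Br)=[CH:7]1`

`C/[N:8]=[N+:5](\C)[N-:4]c1ccccc1F.Br[C:6]#[CH:7]>>C[N:8]1[N:5](C)[N:4](c2ccccc2F)[C:6](Br)=[CH:7]1`

Taken from left to right as drawn, the one reaction is a 1,3-dipolar cycloaddition of an azimine to an alkyne and so is the other.

The single change between the two structures is the group on N4: a trifluoroacetyl group in the trifluoroacetyl member, a 2-fluorophenyl group in the 2-fluorophenyl member. The left-hand side of each reaction holds two separate molecules. One is the azimine, an open chain of the three nitrogen atoms N8, N5 and N4, with a methyl group on N8 and another on N5, a formal positive charge on N5 and a formal negative charge on N4. The other is an alkyne with bromine on C6 and hydrogen on C7. The right-hand side of each reaction holds one molecule, a five-membered ring of N8, N5, N4, C6 and C7. Two bonds stand there that the left-hand side lacks: N8-C7 and N4-C6. N8-N5, drawn double on the left-hand side, drops to a single bond, and C7-C6, drawn triple on the left-hand side, is drawn double in the ring. The formal charges on N5 and N4 are gone. No pair of atoms bonded on the left-hand side is parted on the right-hand side. The varied group stands directly on N4 on both sides: on the end atom of the chain at the left, on a ring atom bonded to N5 and C6 at the right. N4 is itself an atom whose bonds change. In the 2-fluorophenyl group, the fluorine stands on the ring carbon next to the one bonded to N4.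

The level B3LYP-D3(BJ)/def2-SVP and electronic energy are common to the four reaction energies; reaction energies are ranked with their signs, the more negative being the lower, and not ranked at 1.0 kcal/mol or less apart; both reaction energies are defined alike: the difference between the separate, relaxed molecules of the two sides, with the left-hand side subtracted; in the solvent model no structure is relaxed again: reactants and products stand as optimised in the gas phase. The trifluoroacetyl member has a reaction energy of -65.5 kcal/mol in the gas phase, the 2-fluorophenyl member one of -59.3 kcal/mol; the trifluoroacetyl member's reaction energy is the lower of the two, by 6.2 kcal/mol. The trifluoroacetyl member's reaction energy in a conductor-like polarizable continuum model of acetonitrile amounts to -57.1 kcal/mol, the 2-fluorophenyl member's to -53.8 kcal/mol; the two differ by 3.3 kcal/mol, with the trifluoroacetyl member the lower. Run the 2-fluorophenyl member's reaction forwards and the trifluoroacetyl member's backwards, on paper: the energy of that exchange is the 2-fluorophenyl member's reaction energy less the trifluoroacetyl member's. The trifluoroacetyl member's reaction energy shifts by +8.4 kcal/mol between the gas phase and the conductor-like model of acetonitrile; the 2-fluorophenyl member's shifts by +5.5 kcal/mol; the difference reads +6.2 kcal/mol in the gas phase and +3.3 kcal/mol in the conductor-like model of acetonitrile and so changes by 2.9 kcal/mol. For 570 pairs from 377 reactions of the class, a reaction energy shifts by 6.7 kcal/mol in the median, a difference by 1.4 kcal/mol (sizes only); eight in ten differences change by 3.1 kcal/mol at most; a lower member can be named in the gas phase in 447 pairs: in the conductor-like model of acetonitrile the same member is lower in 399, the other in 4, and the call is too close in 44; that count includes this pair. Given a further pair from this class, no correction is applied: the difference in the gas phase is taken over in the conductor-like model of acetonitrile, and eight times out of ten that misses by 3.1 kcal/mol or less; the ranking is kept in 399 of 447 ranked pairs; the 1.4 kcal/mol of a difference compares with 6.7 kcal/mol for a reaction energy on its own: at least double; agreement between the two settings is counted; the accuracy of the continuum model is a separate matter. In this pair the difference changes by 2.9 kcal/mol, within the rule's 3.1 kcal/mol; in the gas phase as in the conductor-like model of acetonitrile, the lower reaction energy belongs to the trifluoroacetyl member.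

How often such an estimate holds was counted on some computed cases of the class; for further cases it may hold less often.

With the geometries unchanged, a better level, ωB97M-V/def2-TZVP, gives gas-phase reaction energies of -62.8 kcal/mol for the trifluoroacetyl member and -58.5 kcal/mol for the 2-fluorophenyl member.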